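Start with what the drawing shows you: `CC/[CH:1]=[CH:7]/[C:2](C)=[CH2:4].C[C:9]#[C:8]C#N>>CC[C@H:1]1[CH:7]=[C:2](C)[CH2:4][C:9](C)=[C:8]1C#N`. What sits on the reacting atoms? C1 carries an ethyl group, C2 a methyl group, and C4 is a bare methylene end. On the other partner, C8 bears the cyano group and C9 a methyl group. Which bonds must change? C4-C9 forms and C1-C8 forms, so a six-membered ring closes. C4-C2 drops to a single bond, C7-C1 drops to a single bond, and C2-C7 rises to a double bond. The triple bond C9-C8 drops to a double bond. The step drawn here, read from left to right, is a Diels-Alder reaction with an alkyne as the dienophile.

What barrier would you expect from the structures alone? The forecaster reasoned that the cyano group on C8 would lower the accepting orbital of the alkyne. It reasoned that the methyl group on C9 would push back slightly. The ethyl group on C1 and the methyl group on C2 should help a little by releasing electrons. The forecaster expected a cost for bringing the open-chain diene into its cisoid shape, since the count starts from separated molecules. Alkynes were thought to be a bit more reluctant than comparably activated alkenes. And the whole step? The forecaster reasoned that it should release energy because two pi bonds would be traded for two sigma bonds.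

How high is the barrier, then? For all that comes next, unless the sentence names something else, read every energy as electronic energy at ωB97M-V/def2-TZVP on geometries from B3LYP-D3(BJ)/def2-SVP in the gas phase and every barrier as measured from the separated molecules. The calculation arrives at a 22.2 kcal/mol barrier at ωB97M-V/def2-TZVP//B3LYP-D3(BJ)/def2-SVP in the gas phase, in electronic energy, above the separated molecules. The blind forecast of 24.0 kcal/mol for the barrier in electronic energy above the separated molecules at ωB97M-V/def2-TZVP//B3LYP-D3(BJ)/def2-SVP in the gas phase lies 1.8 kcal/mol over the calculated value and counts as a hit.

From where did you count, though? Now start at the complex of the two partners: the calculation then shows a 24.3 kcal/mol barrier at ωB97M-V/def2-TZVP//B3LYP-D3(BJ)/def2-SVP in the gas phase, in electronic energy, above the complex of the two partners. Counted from the complex of the two partners the barrier in electronic energy at B3LYP-D3(BJ)/def2-SVP in the gas phase is 3.0 kcal/mol higher than counted from the separated molecules. One caution: in a basis of this size each partner borrows the other's basis functions once the two are close, which lowers the complex and the transition state by a few kcal/mol against the separated molecules (basis-set superposition).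

Next, keep the geometries and change the level: with the saddle point and the minima on both sides kept as optimised at B3LYP-D3(BJ)/def2-SVP, the barrier in electronic energy above the separated molecules in the gas phase comes to 14.5 kcal/mol at B3LYP-D3(BJ)/def2-SVP, 20.7 kcal/mol at M06-2X/6-311+G(d,p), 20.7 kcal/mol at ωB97X-D/6-311+G(d,p), 19.2 kcal/mol at ωB97X-D/def2-SVP and 22.2 kcal/mol at ωB97M-V/def2-TZVP. Step by step, going from B3LYP-D3(BJ)/def2-SVP to ωB97X-D/def2-SVP//B3LYP-D3(BJ)/def2-SVP, in electronic energy in the gas phase, raises the barrier, counted from the separated molecules, by 4.7 kcal/mol, and going from B3LYP-D3(BJ)/def2-SVP to ωB97X-D/6-311+G(d,p)//B3LYP-D3(BJ)/def2-SVP, in electronic energy in the gas phase, raises the barrier, counted from the separated molecules, by 6.2 kcal/mol. The third shift is this one: going from B3LYP-D3(BJ)/def2-SVP to M06-2X/6-311+G(d,p)//B3LYP-D3(BJ)/def2-SVP, in electronic energy in the gas phase, raises the barrier, counted from the separated molecules, by 6.2 kcal/mol.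

And a continuum around the molecules? The barrier, counted from the separated molecules, moves by 0.0 kcal/mol on the way from the gas phase into a conductor-like polarizable continuum model of toluene, at B3LYP-D3(BJ)/def2-SVP, in electronic energy: the two values count as about the same, and the barrier, counted from the separated molecules, moves by 0.7 kcal/mol on the way from the gas phase into the SMD (solvation model based on density) continuum model of toluene, at B3LYP-D3(BJ)/def2-SVP, in electronic energy: the two values count as about the same. The barrier, counted from the separated molecules, moves by 0.2 kcal/mol on the way from the gas phase into a conductor-like polarizable continuum model of acetonitrile, at B3LYP-D3(BJ)/def2-SVP, in electronic energy: the two values count as about the same, and the barrier, counted from the separated molecules, moves by 0.1 kcal/mol on the way from the gas phase into the SMD (solvation model based on density) continuum model of acetonitrile, at B3LYP-D3(BJ)/def2-SVP, in electronic energy: the two values count as about the same.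

Where does the step lead you? The step has a reaction energy of -64.9 kcal/mol at ωB97M-V/def2-TZVP//B3LYP-D3(BJ)/def2-SVP in the gas phase, in electronic energy, between the separate, relaxed molecules of the two sides. The blind forecast of -44.0 kcal/mol for the reaction energy in electronic energy between the separate, relaxed molecules of the two sides at ωB97M-V/def2-TZVP//B3LYP-D3(BJ)/def2-SVP in the gas phase lies 20.9 kcal/mol over the calculated value. The path has a reaction energy of -61.9 kcal/mol at ωB97M-V/def2-TZVP//B3LYP-D3(BJ)/def2-SVP in the gas phase, in electronic energy, between the minima at the two ends of the path. That path also has a reaction energy of -59.1 kcal/mol at B3LYP-D3(BJ)/def2-SVP in the gas phase, in electronic energy, between the minima at the two ends of the path.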